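How far apart do the two calculations put the barrier of this step, which carries a methyl group from nitrogen to oxygen, and what should I allow for on a next step of its kind?

Look at the drawing, where a methyl group, an amino group and an oxygen all sit on one nitrogen: `N[N@@H+:2]([O-:8])[CH3:1]>>N[NH:2][O:8][CH3:1]`. A carbon-oxygen bond forms and a carbon-nitrogen bond breaks: this pattern the step shares with the other members of its class, steps that start from one molecule, all from a public data set, all recomputed alike. Membership goes by the changing bonds and by which of them share an atom, not by what else the molecule bears; the largest member has 10 non-hydrogen atoms.

The reactant is one small molecule with two nitrogens joined to each other. N2 has four neighbours: the methyl carbon C1, the oxygen O8, the amino nitrogen and one hydrogen. N2 bears a formal positive charge. O8 is bonded to N2 alone and bears a formal negative charge, and the molecule as a whole has no net charge. C1 carries three hydrogens, and its one bond to a heavy atom is the bond to N2. C1 and O8 are both direct neighbours of N2. Both changing bonds lie at C1: C1-N2 breaks and C1-O8 forms. What is new in the product, `[CH3:1][O:8][NH:2]N`, is the methoxy group: O8 now bears C1 and N2 and no formal charge, and N2, now neutral, bears its hydrogen and the amino group.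

The geometries come from B3LYP-D3(BJ)/def2-SVP; the barriers, electronic energies in the gas phase, count from the minimum at the reactant end of the path. From B3LYP/def2-SVP to B3LYP-D3(BJ)/def2-SVP this step's barrier goes from 63.9 kcal/mol to 64.2 kcal/mol: by +0.3 kcal/mol. In its class, 145 steps computed alike, the same change comes to +0.8 kcal/mol in the median and to between +0.2 kcal/mol and +1.2 kcal/mol in eight of ten: this step lies inside that span. For a next step of this class computed alike, add the class's median to its barrier at B3LYP/def2-SVP and allow 0.6 kcal/mol either way for the barrier at B3LYP-D3(BJ)/def2-SVP: the sum lay that near in eight of ten or more of the steps counted. Taken as it is, this step's barrier at B3LYP/def2-SVP misses the one at B3LYP-D3(BJ)/def2-SVP by 0.3 kcal/mol; with the median added the sum reads 64.7 kcal/mol and misses by 0.5 kcal/mol: within the allowance; for this one step adding the median widens the miss. This step is itself among the 145 steps counted.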